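Which bonds change, between which atoms, in the step `CC(C)(C)/[CH:5]=[CH:1]/[CH2:9][S@@:8](C)=[O:4]>>CC(C)(C)[C@H:5]([O:4][S:8]C)[CH:1]=[CH2:9]`, and what barrier does it carry?

In the reactant `C[S@@:8](=[O:4])[CH2:9]/[CH:1]=[CH:5]/C(C)(C)C` a tert-butyl group sits on C5, and C5 is one end of the C5-C1 double bond, drawn trans. C5 and C1 each carry one hydrogen. Next to C1 stands the methylene carbon C9, which links the alkene to the sulfur atom S8. S8 bears a methyl group and the doubly bonded oxygen O4 beside C9, and it is the one stereocentre of the molecule. The step drawn here, read from left to right, is a [2,3]-sigmatropic rearrangement of an allylic sulfoxide or selenoxide (the Mislow-Evans type).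

The five reacting atoms make a chain as drawn, C5, C1, C9, S8, O4, with C5 and O4 at its two ends. The tert-butyl group and the methyl group stand outside this chain, and each stays on its atom through the step. The two ends of the chain join: C5-O4 forms. Within the chain, C9-S8 breaks. C1-C9 rises to a double bond, C5-C1 drops to a single bond, and S8-O4 drops to a single bond. No bond to hydrogen changes. At the saddle point the reacting atoms form a ring of five atoms. The product `[CH2:9]=[CH:1][C@@H:5]([O:4][S:8]C)C(C)(C)C` is a sulfenate ester with a new carbon-oxygen bond and a terminal alkene. C5 now bears the tert-butyl group, one hydrogen, O4 and C1, and it is the stereocentre of the product. S8 now bears O4 and the methyl group, and C9 is a methylene end.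

Geometries from B3LYP-D3(BJ)/def2-SVP; on them electronic energies in the gas phase, barriers from the reactant at its lowest located minimum. From B3LYP-D3(BJ)/def2-SVP to ωB97M-V/def2-TZVP this step's barrier goes from 11.1 kcal/mol to 23.7 kcal/mol: by +12.6 kcal/mol. Of its class 99 steps are computed alike: for them that move has a median of +12.1 kcal/mol, and eight of ten lie between +7.3 kcal/mol and +13.6 kcal/mol: this step lies inside that span. The barrier at B3LYP-D3(BJ)/def2-SVP with the class's median added came within 4.8 kcal/mol of the barrier at ωB97M-V/def2-TZVP in eight of ten or more of these steps: allow for as much on a next step of the class. On this step itself 11.1 kcal/mol with the median added gives 23.2 kcal/mol, 0.5 kcal/mol from the 23.7 kcal/mol at ωB97M-V/def2-TZVP: within that allowance; with nothing added the two barriers lie 12.6 kcal/mol apart; this step is one of the 99 steps counted.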